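The bonds to account for in `Brc1ccc([C:7]#[CH:6])cc1.Cl[B:2](Cl)[Cl:4]>>Cl[B:2](Cl)/[C:7](c1ccc(Br)cc1)=[CH:6]\[Cl:4]` are C7-B2 and C6-Cl4, which form, and B2-Cl4, which breaks. As drawn, from left to right, this step is a haloboration of an alkyne, boron and the halogen adding to one side over four centres. Partner A is `[CH:6]#[C:7]c1ccc(Br)cc1`, which bears C6 and C7, and partner B is `Cl[B:2](Cl)[Cl:4]`, which bears B2 and Cl4.

Look at the atoms first. C7 carries the para-bromophenyl ring, and C6 carries only its hydrogen. Boron starts with three bonds to chlorine and ends with two to chlorine and one to C7, so its count of neighbours stays at three. Cl4 is the chlorine that moves, and it ends up on C6. The two carbons are joined by a triple bond in partner A and by a double bond in the product.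

What has to be known? Does one event carry all three bonds, or does the path stop somewhere on the way? If it is one event, does any bond change ahead of the others? And which partner supplies the electrons for the new bonds?

Start with the saddle point itself. It has a single imaginary frequency of 226i cm-1, and the optimised structure has lengths of 1.73 Å for C7-B2 and 2.43 Å for C6-Cl4 and 1.92 Å for B2-Cl4 at the transition state. For scale, the ends of the path have B2-Cl4 measuring 1.75 Å at the reactant end of the path, C7-B2 measuring 1.57 Å at the product end of the path and C6-Cl4 measuring 1.74 Å. Lengths need a second measure beside them. Here, by bond order is meant the Wiberg bond order in the IAO basis, by charge the IAO charge, at B3LYP-D3(BJ)/def2-SVP.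

How far has each bond come on that measure? C7-B2 has made 65% of its change in bond order at the transition state, and C6-Cl4 has made 23% of its change in bond order. For the bond that breaks, B2-Cl4 has made 33% of its change in bond order. The three forming and breaking bonds have made 41% of their change in bond order on average, and the saddle point is central.

And the sequence along the path? Along the path C7-B2 changes before C6-Cl4, and along the path C7-B2 changes before B2-Cl4. Along the path C6-Cl4 and B2-Cl4 change together, and the path has a single stage.

Now the electrons: which partner gives them up? Partner A has given up 0.30 e of charge at the transition state.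

Energies enter from here on, and their terms have to be fixed. The setting, unless another is named: electronic energy, ωB97M-V/def2-TZVP//B3LYP-D3(BJ)/def2-SVP, the gas phase, with a barrier measured from the separated molecules. Which pairing of frontier orbitals stands closer? The gap from the HOMO of partner A to the LUMO of partner B at B3LYP-D3(BJ)/def2-SVP, 5.0 eV, is smaller than the gap from the HOMO of partner B to the LUMO of partner A at B3LYP-D3(BJ)/def2-SVP, 7.2 eV.

How high is the climb, and how much of the answer rests on the method? One set of structures, the saddle point and the minima on both sides as optimised at B3LYP-D3(BJ)/def2-SVP, gives a barrier in electronic energy above the separated molecules in the gas phase of 16.0 kcal/mol at B3LYP-D3(BJ)/def2-SVP, 13.0 kcal/mol at PBE0-D3(BJ)/def2-SVP, 18.6 kcal/mol at ωB97X-D/def2-SVP, 22.5 kcal/mol at ωB97X-D/def2-TZVP and 19.9 kcal/mol at ωB97M-V/def2-TZVP.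

What does bending each partner into shape cost, and what pays it back? The 16.7 kcal/mol of electronic energy to distort partner A, the 29.2 kcal/mol of electronic energy to distort partner B and the electronic interaction energy of -29.9 kcal/mol between them add up to the barrier of 16.0 kcal/mol in electronic energy above the separated molecules at B3LYP-D3(BJ)/def2-SVP in the gas phase.

Where does the step end? The calculation arrives at a reaction energy that comes to -14.7 kcal/mol between the separate, relaxed molecules of the two sides, in electronic energy at ωB97M-V/def2-TZVP//B3LYP-D3(BJ)/def2-SVP in the gas phase.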